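`[CH2:4]=[NH+:8][CH2-:3].OC[C:1]#[CH:6]>>OC[C:1]1=[CH:6][CH2:4][NH:8][CH2:3]1`

`[CH2:4]=[NH+:8][CH2-:3].COc1ccc([C:1]#[CH:6])cc1>>COc1ccc([C:1]2=[CH:6][CH2:4][NH:8][CH2:3]2)cc1`

The two reactions shown share their class: either one, taken from left to right as drawn, is a 1,3-dipolar cycloaddition of an azomethine ylide to an alkyne.

One group is swapped between the two drawings: the hydroxymethyl member has a hydroxymethyl group on C1, the 4-methoxyphenyl member a 4-methoxyphenyl group. On the left-hand side of each reaction stand two molecules. One is the same azomethine ylide in both members, an open chain of C3, N8 and C4, drawn with a positive charge on N8, a negative charge on C3 and a double bond between C4 and N8. The other is a terminal alkyne, with the triple bond C6-C1 and the swapped group on C1. On the right-hand side stands one molecule, a ring of five atoms, C1, C6, C4, N8 and C3, with both formal charges gone. Two bonds are new: C4-C6 and C3-C1. C4-N8 drops to a single bond, and C6-C1 drops to a double bond. The swapped group stands directly on C1, an atom whose bonds change, as a substituent of the alkyne on the left-hand side and of the ring on the right-hand side. In the hydroxymethyl member, one carbon separates its oxygen from C1. In the 4-methoxyphenyl member, C1 is attached to a carbon of a six-membered ring, and the methoxy oxygen sits on the ring carbon opposite that one.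

The four reaction energies are computed at B3LYP-D3(BJ)/def2-SVP for the gas phase; a reaction energy is, for both members, the difference between the separate, relaxed molecules of the two sides, left-hand side subtracted from right-hand side; a difference of 1.0 kcal/mol or less is too close to call; above that, the lower reaction energy is the more negative or less positive one; neither kind of energy has structures of its own: structures and harmonic frequencies are those of B3LYP-D3(BJ)/def2-SVP; a molecule's zero-point-corrected energy takes in, beside the electronic energy, the energy that its harmonic vibrations keep at absolute zero.

The hydroxymethyl member has a reaction energy of -84.9 kcal/mol in electronic energy, the 4-methoxyphenyl member one of -82.8 kcal/mol: a difference of 2.1 kcal/mol, and the hydroxymethyl member lies lower.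

In the zero-point-corrected energy the hydroxymethyl member shows a reaction energy of -78.7 kcal/mol, the 4-methoxyphenyl member one of -76.8 kcal/mol: a difference of 1.9 kcal/mol, and the hydroxymethyl member lies lower.

The 4-methoxyphenyl member's reaction energy less the hydroxymethyl member's equals the energy of an exchange on paper, in which the 4-methoxyphenyl member's reaction runs forwards and the hydroxymethyl member's backwards.

The shifts from electronic energy to the zero-point-corrected energy are +6.2 kcal/mol (the hydroxymethyl member) and +6.0 kcal/mol (the 4-methoxyphenyl member); that takes the difference from +2.1 kcal/mol to +1.9 kcal/mol: a change of 0.2 kcal/mol.

From 374 reactions of this class 545 pairs were formed and counted: the median shift of a reaction energy is 4.8 kcal/mol in size, the median change of a difference 0.3 kcal/mol; eight in ten differences change by 0.7 kcal/mol or less; a lower member can be named in electronic energy in 468 pairs: in the zero-point-corrected energy the same member is lower in 458, the other in none, and the call is too close in 10; this pair was itself counted.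

Looking ahead to the next pair of this class, the difference in electronic energy is kept as the estimate in the zero-point-corrected energy, with 0.7 kcal/mol either way covering eight cases out of ten; the ranking is kept in 458 of 468 ranked pairs; single reaction energies are shifted at least twice as much, 4.8 kcal/mol against 0.3 kcal/mol in the median; the counts compare one setting with the other and give no verdict on the harmonic treatment.

Carried over unchanged, this pair's difference would be off by 0.2 kcal/mol, within the 0.7 kcal/mol allowed; the ranking is the same both times: the hydroxymethyl member lies lower in electronic energy and in the zero-point-corrected energy.

How often such an estimate holds was counted on some computed cases of the class; for further cases it may hold less often.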